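`C[Si](C)(C)O[C@H:1]1[CH2:5][N:4](C)[C:9]1=O`

C1-C9 and C5-N4 are the two bonds that have to break in `C[Si](C)(C)O[C@H:1]1[CH2:5][N:4](C)[C:9]1=O>>C[N:4]=[C:9]=O.C[Si](C)(C)O[CH:1]=[CH2:5]`, and C1-C5 and N4-C9 each rise to a double bond. As drawn, from left to right, this step is a [2+2] cycloreversion of a beta-lactam to an alkene and an isocyanate.

What do you have on the left? The reactant, `C[N:4]1[CH2:5][C@H:1](O[Si](C)(C)C)[C:9]1=O`, is a single molecule built on a four-membered ring of three carbons and one nitrogen. Go round that ring and you meet C1, C5, N4 and C9, with C9 bonded back to C1. What sits on those atoms? C1 is a stereocentre carrying one hydrogen and a trimethylsilyloxy group, C5 is a methylene carbon, N4 carries a methyl group, and C9 is the carbonyl carbon of the amide.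

And on the right? You have two separate molecules. One is methyl isocyanate, `C[N:4]=[C:9]=O`, which holds N4 and C9. The other is the alkene `[CH2:5]=[CH:1]O[Si](C)(C)C`, a trimethylsilyl vinyl ether, which holds C1 and C5. Does any pair of atoms that stood apart on the left share a bond on the right? None does. In the alkene, C1 is no stereocentre: it carries the oxygen and one hydrogen, and C5 is a terminal methylene. C9 now carries two double bonds, one to N4 and one to its oxygen.

A reaction energy is the difference between the separate, relaxed molecules of the two sides; both levels are run on one set of geometries, from B3LYP-D3(BJ)/def2-SVP; electronic energies in the gas phase are used throughout. This step's reaction energy is 16.5 kcal/mol at B3LYP-D3(BJ)/def2-SVP and 8.8 kcal/mol at B3LYP-D3(BJ)/def2-TZVP: a shift of -7.7 kcal/mol. In this class, with 46 steps counted, the shift has its median at -6.6 kcal/mol; -7.4 kcal/mol to -6.4 kcal/mol holds eight of ten; this step, one of those counted, lies under that span. On a further step of the class, take 6.6 kcal/mol off the value at B3LYP-D3(BJ)/def2-SVP, and the result estimates that step's reaction energy at B3LYP-D3(BJ)/def2-TZVP, with a margin of 0.8 kcal/mol (how far that span reaches from its median); the margin is on the shift between the two levels alone, not on how accurate either level is. This step by the rule: 16.5 kcal/mol less 6.6 kcal/mol comes to 9.9 kcal/mol; at B3LYP-D3(BJ)/def2-TZVP the calculation gives 8.8 kcal/mol; the difference, 1.1 kcal/mol, is outside the margin.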